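`C=CC[N+:5](=[CH2:4])[O-:1].FC(F)(F)[CH:8]=[CH2:9]>>C=CC[N:5]1[CH2:4][CH2:9][C@H:8](C(F)(F)F)[O:1]1`

`C=CC[N+:5](=[CH2:4])[O-:1].C1CC1[CH:8]=[CH2:9]>>C=CC[N:5]1[CH2:4][CH2:9][C@H:8](C2CC2)[O:1]1`

The two reactions shown share their class: either one, taken from left to right as drawn, is a 1,3-dipolar cycloaddition of a nitrone to an alkene.

The trifluoromethyl member and the cyclopropyl member have the same nitrone on the left: an allyl group on N5, a methylene end C4 double-bonded to N5, and O1 on N5, with the positive formal charge on N5 and the negative one on O1. Beside it on the left stands an alkene with one substituent, C8 double-bonded to the methylene end C9. On the right of each member there is one neutral molecule, a five-membered ring running O1, N5, C4, C9, C8 and back to O1. Two bonds are new on the right: C4-C9 and O1-C8. The double bond C4-N5 drops to a single bond, and so does the double bond C9-C8. The formal charges on N5 and O1 are gone. The one group changed is the substituent: trifluoromethyl in one member, cyclopropyl in the other. The trifluoromethyl member has a carbon bearing three fluorines bonded to C8; the cyclopropyl member has a carbon of a three-membered ring there. On both sides of each member the group stands directly on C8, an atom whose bonds change.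

The same structures, those optimised at B3LYP-D3(BJ)/def2-SVP, are used at both levels; either member's reaction energy is a difference between the separate, relaxed molecules of the two sides: right-hand side less left-hand side; a difference of 1.0 kcal/mol or less is too close to call; above that, the lower reaction energy is the more negative or less positive one; the reaction energies compared are electronic ones, for the gas phase.

At B3LYP-D3(BJ)/def2-SVP the reaction energy of the trifluoromethyl member is -34.5 kcal/mol and that of the cyclopropyl member -32.2 kcal/mol: the trifluoromethyl member is lower in reaction energy by 2.3 kcal/mol.

Taken at ωB97M-V/def2-TZVP, the reaction energy is -37.5 kcal/mol in the trifluoromethyl member's case and -36.3 kcal/mol in the cyclopropyl member's, so that the trifluoromethyl member lies 1.2 kcal/mol lower.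

The cyclopropyl member's reaction energy less the trifluoromethyl member's equals the energy of an exchange on paper, in which the cyclopropyl member's reaction runs forwards and the trifluoromethyl member's backwards.

The trifluoromethyl member's reaction energy shifts by -3.0 kcal/mol between B3LYP-D3(BJ)/def2-SVP and ωB97M-V/def2-TZVP; the cyclopropyl member's shifts by -4.1 kcal/mol; that takes the difference from +2.3 kcal/mol to +1.2 kcal/mol: a change of 1.1 kcal/mol.

For 278 pairs from 342 reactions of the class, 0.8 kcal/mol is the median size of a difference's change, 3.6 kcal/mol that of a reaction energy's shift; in eight pairs out of ten the change is 1.7 kcal/mol or less; for the 191 pairs that can be ranked at B3LYP-D3(BJ)/def2-SVP, the ranking at ωB97M-V/def2-TZVP is the same in 161, reversed in 1 and too close to call in 29; that count includes this pair.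

Given a further pair from this class, carry the difference at B3LYP-D3(BJ)/def2-SVP over unchanged; eight times out of ten the difference at ωB97M-V/def2-TZVP lies within 1.7 kcal/mol of that; the lower member stays the lower in 161 of 191 pairs that can be ranked; for a single reaction energy the median shift is 3.6 kcal/mol, two times the difference's 0.8 kcal/mol or more; the 1.7 kcal/mol reflects how the differences scatter, not how accurate either level is.

For this pair the rule is off by 1.1 kcal/mol, a miss within the 1.7 kcal/mol that covers eight pairs in ten; and the trifluoromethyl member keeps the lower reaction energy from B3LYP-D3(BJ)/def2-SVP to ωB97M-V/def2-TZVP.

How often such an estimate holds was counted on some computed cases of the class; for further cases it may hold less often.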